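Let us start with what is drawn on the board. The first molecule, `C[C:2]1(O)O[C:5]1(O)[CH3:1]`, is a three-membered ring made of C2, C5 and one oxygen. Each ring carbon carries a hydroxyl group and a methyl group, and the methyl group on C5 is the one we care about: its carbon is C1 and one of its hydrogens is H1. The second molecule is the aldehyde `C[CH:7]=[O:6]`, with the carbonyl carbon C7 and the carbonyl oxygen O6. The product is `C[CH:7]([OH:6])[C:2](C)(O)O[C:5](O)=[CH2:1]`.

Now we go through the bonds. C2-C7 forms and O6-H1 forms. C2-C5 breaks, which opens the ring, and C1-H1 breaks. In the drawn product C5-C1 rises to a double bond, and C7-O6 drops to a single bond. The reacting atoms H1, C1, C5, C2, C7 and O6 make a ring of six atoms at the transition state.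

What would one say from the structures alone? The forecaster reasoned that the hydroxyl group on C2 makes this carbon somewhat nucleophilic once the ring bond loosens, so that its attack on C7 should come first in earnest. It reasoned that H1 is a plain methyl hydrogen, so its transfer to O6 should wait until charge has gathered on O6. From that delay the forecaster expected a path over one transition state but in two stages, with the hydrogen moving in the second. For the height of the climb the forecaster thought of a ring opening that helps and of an unusual kind of group transfer that costs, and it guessed a value between those of two familiar cases. The transition state was expected to lie roughly midway.

Before we walk the path we fix our conventions: the level is B3LYP-D3(BJ)/def2-SVP in the gas phase and the energies are given in electronic energy, unless something else is named; a barrier is counted from the complex of the two partners. Also, the bond orders are of Wiberg's kind, in the IAO basis.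

We look at the reactant end and ask where the four changing bonds stand there: at 3% of the stretch of the path in which the bonds change the electronic energy at B3LYP-D3(BJ)/def2-SVP in the gas phase is 29.4 kcal/mol above the complex of the two partners, with C2-C7 at 2.55 Å (bond order 0.04), O6-H1 at 2.03 Å (0.03), C2-C5 at 1.60 Å (0.82), C1-H1 at 1.09 Å (0.92).

Next we want the top of the profile, and we keep our eyes on the ring bond and on the two bonds to H1. In the calculation, at 50% of that stretch the energy is 53.6 kcal/mol, with C2-C7 at 2.13 Å (bond order 0.41), O6-H1 at 1.76 Å (0.11), C2-C5 at 2.02 Å (0.27), C1-H1 at 1.14 Å (0.79). As for the location of the saddle point, the transition state comes at 51% of the stretch of the path in which the bonds change.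

How high is the climb? The path's own level yields a barrier of 53.6 kcal/mol in electronic energy above the complex of the two partners at B3LYP-D3(BJ)/def2-SVP in the gas phase. Beside it stands a barrier of 59.5 kcal/mol in electronic energy above the complex of the two partners at ωB97M-V/def2-TZVP//B3LYP-D3(BJ)/def2-SVP in the gas phase. The blind forecast of 32.0 kcal/mol for the barrier in electronic energy above the complex of the two partners at B3LYP-D3(BJ)/def2-SVP in the gas phase was 21.6 kcal/mol too low.

Which bonds go one after the other? For the ring bond and the methyl hydrogen, along the path C2-C5 changes before C1-H1. With the two bonds to H1 in view, along the path C1-H1 and O6-H1 change together. On the new carbon-carbon bond against the hydrogen: the blind forecast that C2-C7 would change before C1-H1 along the path has the numbers leaning its way: they put C2-C7 ahead, though not by enough on every measure for a firm call.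

Then the number of stages. The forecast that the path would run in two stages does not hold: the path has a single stage.

What remains is the character of the saddle point, where the forecast that the transition state would be central does not hold: judged by how far the bond changes have come, the transition state is early.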